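`O=[C:2]=[CH:9]F.Fc1cc(F)cc([CH:8]=[O:6])c1>>O=[C:2]1[C@H:9](F)[C@H:8](c2cc(F)cc(F)c2)[O:6]1`

`O=[C:2]=[CH:9]Br.Fc1cc(F)cc([CH:8]=[O:6])c1>>O=[C:2]1[C@@H:9](Br)[C@@H:8](c2cc(F)cc(F)c2)[O:6]1`

As drawn, from left to right, either reaction is a [2+2] cycloaddition of a ketene with a carbonyl compound to a beta-lactone.

The aldehyde is the same in the fluoro member and the bromo member: a benzaldehyde whose aromatic ring carries two fluorine atoms, each meta to the ring carbon that bears the aldehyde group, with its carbon C8 and its oxygen O6. The partner of this aldehyde in each member is a ketene. Its central carbon C2 is doubly bonded to an oxygen atom and to C9, and C9 carries one hydrogen and one halogen. In both members two bonds form: C9-C8 joins the terminal ketene carbon to the aldehyde carbon, and C2-O6 joins the central ketene carbon to the aldehyde oxygen. C9-C2 drops to a single bond, and C8-O6 drops to a single bond; each stays in the product. The one group that is changed is the halogen on C9: fluorine in the fluoro member, bromine in the bromo member. It sits directly on an atom that gains a bond. Each product is a beta-lactone with a four-membered ring. Around that ring lie C2 with its carbonyl oxygen, C9 with hydrogen and the halogen, C8 with hydrogen and the fluorinated aromatic ring, and O6.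

A gap is called only where it is larger than 1.0 kcal/mol; every barrier below is an electronic energy in the gas phase; each structure is the one optimised at B3LYP-D3(BJ)/def2-SVP, whatever the level of its energy; either member's barrier starts from the separated molecules.

At B3LYP/def2-SVP, the fluoro member has a barrier of 13.5 kcal/mol and the bromo member one of 20.8 kcal/mol: the two lie 7.3 kcal/mol apart, and the fluoro member has the lower barrier.

At B3LYP-D3(BJ)/def2-SVP the calculation gives 8.1 kcal/mol for the fluoro member and 14.7 kcal/mol for the bromo member; the gap is 6.6 kcal/mol, and the lower barrier is the fluoro member's.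

From B3LYP/def2-SVP to B3LYP-D3(BJ)/def2-SVP the fluoro member's barrier moves by -5.4 kcal/mol and the bromo member's by -6.1 kcal/mol; taken as the bromo member's barrier less the fluoro member's, the gap is +7.3 kcal/mol at B3LYP/def2-SVP and +6.6 kcal/mol at B3LYP-D3(BJ)/def2-SVP, a move of 0.7 kcal/mol.

For the 461 pairs counted in this class, which 357 reactions make up, the median size of a barrier's move is 5.6 kcal/mol, that of a gap's move 0.7 kcal/mol; 1.4 kcal/mol or less is the move of eight gaps in ten; counted over the 356 pairs whose gap is called at B3LYP/def2-SVP: the same order at B3LYP-D3(BJ)/def2-SVP in 318, the other order in 1, too close to call in 37; this pair is one of those counted.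

Where a further pair of the class comes in, the gap at B3LYP/def2-SVP stands for the gap at B3LYP-D3(BJ)/def2-SVP, give or take 1.4 kcal/mol in eight cases of ten; a single barrier is another matter: its median move, 5.6 kcal/mol, is at least twice the gap's, 0.7 kcal/mol; these numbers are on the change of level alone, not on how true either level is.

With 0.7 kcal/mol, the move of this pair's gap lies within the allowance of 1.4 kcal/mol; the order of the two holds, with the fluoro member the lower at B3LYP/def2-SVP as at B3LYP-D3(BJ)/def2-SVP.

How often such an estimate holds was counted on some computed cases of the class; for further cases it may hold less often.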